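`CC(C)(C)O[C:7]1=[CH:4][CH2:6][S:2](=O)(=O)[C@@H:8]1C`

On C8 sits a methyl group, and on the neighbouring C7 a tert-butoxy group. C8 and C6 are the two carbons bonded to S2, which carries two oxygens, and C7 is joined to C4 by the double bond of the ring. C6 and C4 carry no substituent. The step as drawn is `CC(C)(C)O[C:7]1=[CH:4][CH2:6][S:2](=O)(=O)[C@@H:8]1C>>CC(C)(C)O/[C:7](=[CH:8]\C)[CH:4]=[CH2:6].O=[S:2]=O`.

The step drawn here, read from left to right, is a cheletropic loss of sulfur dioxide from a 3-sulfolene to a diene.

Which bonds change? Reading the two sides, C8-S2 and C6-S2 break. C7-C4 drops to a single bond, while C8-C7 and C4-C6 each rise to a double bond.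

How hard should this be? The forecaster pictured both carbon-sulfur bonds stretching in one concerted event. It reasoned that this stretching would be the main cost of the barrier. The methyl group on C8 should make the bond from that carbon to sulfur a little easier to loosen. The oxygen of the tert-butoxy group should share its lone pair with the diene and stabilize the product. The forecaster expected both effects to ease the loss of sulfur dioxide slightly. It judged the barrier to lie a little under that of the bare ring. The forecaster expected the reaction to be uphill in electronic energy. It reasoned that the conjugation gained would keep this cost in check.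

What does the climb to the saddle point cost? For all that comes now, barriers are counted from the reactant at its lowest located minimum; unless something else is named they are given in electronic energy, in the gas phase, at ωB97M-V/def2-TZVP//B3LYP-D3(BJ)/def2-SVP. The calculation finds a 32.4 kcal/mol barrier in electronic energy above the reactant at its lowest located minimum at ωB97M-V/def2-TZVP//B3LYP-D3(BJ)/def2-SVP in the gas phase. The blind forecast of 32.0 kcal/mol for the barrier in electronic energy above the reactant at its lowest located minimum at ωB97M-V/def2-TZVP//B3LYP-D3(BJ)/def2-SVP in the gas phase lies 0.4 kcal/mol under the calculated value and counts as a hit.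

From where else can that climb be counted? The minimum at the reactant end of the path is a starting point of its own, and from it comes a 32.4 kcal/mol barrier in electronic energy above the minimum at the reactant end of the path at ωB97M-V/def2-TZVP//B3LYP-D3(BJ)/def2-SVP in the gas phase.

What do other levels make of the same structures? With the saddle point and the minima on both sides kept as optimised at B3LYP-D3(BJ)/def2-SVP, the barrier in electronic energy above the reactant at its lowest located minimum in the gas phase comes to 17.6 kcal/mol at B3LYP-D3(BJ)/def2-SVP, 30.5 kcal/mol at M06-2X/def2-TZVP, 24.8 kcal/mol at PBE0-D3(BJ)/def2-SVP, 30.4 kcal/mol at PBE0-D3(BJ)/def2-TZVP and 32.4 kcal/mol at ωB97M-V/def2-TZVP. Set against the level of the geometry, the first comparison is this step's hybrid on the small basis: going from B3LYP-D3(BJ)/def2-SVP to PBE0-D3(BJ)/def2-SVP//B3LYP-D3(BJ)/def2-SVP, in electronic energy in the gas phase, raises the barrier, counted from the reactant at its lowest located minimum, by 7.1 kcal/mol. The next comparison stays with that functional: going from B3LYP-D3(BJ)/def2-SVP to PBE0-D3(BJ)/def2-TZVP//B3LYP-D3(BJ)/def2-SVP, in electronic energy in the gas phase, raises the barrier, counted from the reactant at its lowest located minimum, by 12.7 kcal/mol. The last comparison brings in one more functional: going from B3LYP-D3(BJ)/def2-SVP to M06-2X/def2-TZVP//B3LYP-D3(BJ)/def2-SVP, in electronic energy in the gas phase, raises the barrier, counted from the reactant at its lowest located minimum, by 12.9 kcal/mol.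

Where does the step lead? The path has a reaction energy in electronic energy between the minima at the two ends of the path at ωB97M-V/def2-TZVP//B3LYP-D3(BJ)/def2-SVP in the gas phase that comes to 16.3 kcal/mol. The step also shows a reaction energy in electronic energy between the minima at the two ends of the path at B3LYP-D3(BJ)/def2-SVP in the gas phase that comes to 0.7 kcal/mol. There is also a reaction energy in electronic energy between the separate, relaxed molecules of the two sides at ωB97M-V/def2-TZVP//B3LYP-D3(BJ)/def2-SVP in the gas phase that comes to 19.8 kcal/mol. The blind forecast of 14.0 kcal/mol for the reaction energy in electronic energy between the separate, relaxed molecules of the two sides at ωB97M-V/def2-TZVP//B3LYP-D3(BJ)/def2-SVP in the gas phase lies 5.8 kcal/mol under the calculated value.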